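`Fc1ccc([C:4]2=[C:9](F)[C:10](=[O:3])[C:1](=[O:2])[O:7]2)cc1`

What does changing the group on C4 do to the barrier for losing carbon monoxide from this ring?

Let's start with the drawings. The 4-fluorophenyl member is `Fc1ccc([C:4]2=[C:9](F)[C:10](=[O:3])[C:1](=[O:2])[O:7]2)cc1`, and the trimethylsiloxy member is `C[Si](C)(C)O[C:4]1=[C:9](F)[C:10](=[O:3])[C:1](=[O:2])[O:7]1`. Each molecule has a five-membered ring. In both, C1 carries O2 and is bonded to the ring oxygen O7 and to C10. C10 carries O3, C9 carries a fluorine, and C4 is bonded to O7 and doubly bonded to C9. The one change sits on C4: a 4-fluorophenyl group in one member, a trimethylsiloxy group in the other. C4 is bonded to O7, one end of the breaking bond O7-C1.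

For the 4-fluorophenyl member, the step as drawn is `Fc1ccc([C:4]2=[C:9](F)[C:10](=[O:3])[C:1](=[O:2])[O:7]2)cc1>>[O+:2]#[C-:1].Fc1ccc([C:4](=[O:7])[C:9](F)=[C:10]=[O:3])cc1`. Two bonds break, O7-C1 and C1-C10, and C1 leaves with O2 as carbon monoxide. O7-C4 rises to a double bond, C10-C9 rises to a double bond, C1-O2 rises to a triple bond, and C9-C4 drops to a single bond. The trimethylsiloxy member ends the same way, in the ketene `C[Si](C)(C)OC(=O)C(F)=C=O`.

A forecaster looked at these structures with no numbers in hand. The forecaster pictured electrons flowing from O7 toward C4 as the bond to C1 loosened. It reasoned that a lone-pair donor on C4 should stabilize the forming carbonyl, and that a silyl ester product should add thermodynamic pull. The forecaster judged the 4-fluorophenyl group a weaker donor than an oxygen. It also reasoned that the siloxy group should stabilize the reactant through conjugation with the C10 carbonyl, and that this should offset part of the effect. The forecaster concluded that the trimethylsiloxy member would have the lower barrier, with that offset holding the gap down.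

For the energies, unless something else is named, barriers are counted from the reactant at its lowest located minimum and given in electronic energy, in the gas phase, at ωB97M-V/def2-TZVP//B3LYP-D3(BJ)/def2-SVP. The blind forecast that the trimethylsiloxy member would have the lower barrier holds: the barrier in electronic energy above the reactant at its lowest located minimum at ωB97M-V/def2-TZVP//B3LYP-D3(BJ)/def2-SVP in the gas phase for the 4-fluorophenyl member, 33.2 kcal/mol, is higher than that for the trimethylsiloxy member, 22.1 kcal/mol. On the size of the gap, the blind forecast of 3.0 kcal/mol for the gap by which the trimethylsiloxy member would lie below the other, both barriers taken in electronic energy above the reactant at its lowest located minimum at ωB97M-V/def2-TZVP//B3LYP-D3(BJ)/def2-SVP in the gas phase, came out 8.1 kcal/mol too small. The barrier in electronic energy above the reactant at its lowest located minimum at ωB97M-V/def2-TZVP//B3LYP-D3(BJ)/def2-SVP in the gas phase of the trimethylsiloxy member lies 11.1 kcal/mol below that of the 4-fluorophenyl member.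

Now look at the transition states, beginning at O7, the atom bonded to C4. O7-C1 at the transition state of the trimethylsiloxy member, 2.20 Å, is shorter than that bond at the transition state of the 4-fluorophenyl member, 2.24 Å. The other breaking bond comes next: C1-C10 at the transition state of the trimethylsiloxy member, 2.10 Å, is shorter than that bond at the transition state of the 4-fluorophenyl member, 2.25 Å. Bond orders are Wiberg bond orders in the IAO basis, at B3LYP-D3(BJ)/def2-SVP. How far have the two bonds come? The mean share of their change in bond order that the two breaking bonds have made at the transition state of the trimethylsiloxy member, 72%, is smaller than that at the transition state of the 4-fluorophenyl member, 79%, and the transition state is late in both members. O7-C1 is further along than C1-C10 at the transition state of the trimethylsiloxy member. How evenly do the two bonds change? The synchronicity at the transition state of the trimethylsiloxy member, 0.86, is smaller than that at the transition state of the 4-fluorophenyl member, 0.92. Then comes the end of the step, carbon monoxide plus the ketene: the reaction energy in electronic energy between the separate, relaxed molecules of the two sides at ωB97M-V/def2-TZVP//B3LYP-D3(BJ)/def2-SVP in the gas phase for the 4-fluorophenyl member, 23.2 kcal/mol, is higher than that for the trimethylsiloxy member, 10.7 kcal/mol.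

Does the C1-C10 distance at the transition state go along with the barrier here?

In this pair the lower barrier in electronic energy above the reactant at its lowest located minimum at ωB97M-V/def2-TZVP//B3LYP-D3(BJ)/def2-SVP in the gas phase goes with the shorter C1-C10 distance at the transition state.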